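A: Begin with what the forecaster could see. It had the two structures, `C/N=[CH:9]\[NH:8]/[C:4](N)=[N:5]/O` and `[H]/[N:8]=[C:4](\N)[N:5](O)/[CH:9]=N\C`, the bonds that change, and the level and medium. It had no energy, no length and no bond order from the calculation.

B: Then read the structures for me.

A: C9 is the carbon of the methyliminomethyl group. In the reactant it is attached to N8, and N8 is attached to C4. C4 also bears a free amino group and is doubly bonded to N5, which carries the hydroxyl group. In the product C9 stands on N5, and N8 has become the imine nitrogen with its hydrogen.

B: So the group moves from one nitrogen of the unit to the other.

A: Yes. C9-N5 forms and N8-C9 breaks. N8-C4 rises to a double bond, and C4-N5 drops to a single bond. The reacting atoms C9, N8, C4 and N5 make a ring of four at the transition state.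

B: How did the forecaster get from that to a barrier?

A: The forecaster reasoned that the migrating carbon is trigonal and that its own imine nitrogen could take up electron density as the new bond forms. It thought that the step should therefore cost less than a plain alkyl shift of the same kind. The forecaster argued that the small ring would distort the angle at C4 and would give poor overlap at C9, so it expected a cost well above that of a proton transfer.

B: And the groups around the ring?

A: The forecaster judged that the hydroxyl group would make N5 a poorer nucleophile, so it expected the new bond to be harder to make. It thought that the amino group on C4 should help by pushing electron density into the ring. Its barrier was what it expected from weighing these points.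

B: What about the geometry?

A: The forecaster pictured C9 bridging the two nitrogens almost evenly. It expected the forming contact to be slightly the shorter of the two, and it reasoned that the saddle point would still be central.

B: Geometry first, then. Where does C9 stand at the saddle point?

A: For the new bond the calculation gives a C9-N5 distance of 1.85 Å at the transition state, against a C9-N5 distance of 1.41 Å at the product end of the path. On this length: the blind forecast of 1.90 Å for C9-N5 at the transition state is 0.05 Å longer than the calculated value and counts as a hit.

B: And the old bond?

A: It starts from an N8-C9 distance of 1.40 Å at the reactant end of the path, and the calculation gives an N8-C9 distance of 1.87 Å at the transition state. On this length: the forecast of 1.95 Å for N8-C9 is 0.08 Å longer than the calculated value and counts as a hit.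

B: Lengths are one gauge. What do the bond orders say?

A: A word on definitions: charges are IAO charges and bond orders are Wiberg bond orders in the IAO basis, at B3LYP-D3(BJ)/def2-SVP. The calculation finds a bond order of 0.48 for C9-N5 at the transition state and a bond order of 0.49 for N8-C9. Within the amidine unit it finds a bond order of 1.38 for N8-C4 and a bond order of 1.33 for C4-N5.

B: How far along is that, as a share of the whole change?

A: By the calculation, C9-N5 has made 45% of its change in bond order, and N8-C9 has made 56% of its change in bond order. For the pair, the two forming and breaking bonds have made 51% of their change in bond order on average. On the position of the saddle point: the blind forecast that the transition state would be central holds: the saddle point is central.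

B: Does the path show any pause?

A: According to the calculation, along the path the bonds change in one stage.

B: Now the energy. Under what convention?

A: For all that comes next, the level is M06-2X/def2-TZVP//B3LYP-D3(BJ)/def2-SVP in the gas phase and the energies are given in electronic energy, unless something else is named; a barrier is counted from the minimum at the reactant end of the path. Across the step the calculation gives a reaction energy in electronic energy between the minima at the two ends of the path at M06-2X/def2-TZVP//B3LYP-D3(BJ)/def2-SVP in the gas phase that comes to 5.7 kcal/mol.

B: And the climb itself, across the functionals?

A: One functional gives a 46.6 kcal/mol barrier in electronic energy above the minimum at the reactant end of the path at B3LYP-D3(BJ)/def2-SVP in the gas phase. A second gives a 47.7 kcal/mol barrier in electronic energy above the minimum at the reactant end of the path at ωB97M-V/def2-TZVP//B3LYP-D3(BJ)/def2-SVP in the gas phase. The third gives a 49.1 kcal/mol barrier in electronic energy above the minimum at the reactant end of the path at M06-2X/def2-TZVP//B3LYP-D3(BJ)/def2-SVP in the gas phase. On the barrier: the blind forecast of 34.0 kcal/mol for the barrier in electronic energy above the minimum at the reactant end of the path at M06-2X/def2-TZVP//B3LYP-D3(BJ)/def2-SVP in the gas phase lies 15.1 kcal/mol under the calculated value.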